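Look at the reacting atoms in the drawing and read what sits on them: `O=[C:6]=[CH:4]Br.C1COC(C[CH:3]=[O:7])O1>>O=[C:6]1[C@@H:4](Br)[C@@H:3](CC2OCCO2)[O:7]1`. On one side you have a ketene, `O=[C:6]=[CH:4]Br`, whose C4 bears a bromine atom and one hydrogen, and whose C6 is bonded to C4 and to the terminal oxygen atom. On the other side you have an aldehyde, `C1COC(C[CH:3]=[O:7])O1`: C3 bears one hydrogen and a double bond to O7, and next to C3 stands a methylene group that links it to a saturated five-membered ring with two oxygen atoms. As drawn, from left to right, this step is a [2+2] cycloaddition of a ketene with a carbonyl compound to a beta-lactone.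

Which atoms meet? You pair C4 of the ketene with C3 of the aldehyde, and the new bond C4-C3 forms. You pair C6 with O7, and the new bond C6-O7 forms. And what becomes of the double bonds at those atoms? C4-C6 drops to a single bond, and C3-O7 drops to a single bond. Does C6 keep its other oxygen atom? Yes: that carbon-oxygen double bond stands on both sides of the arrow. The ring with two oxygen atoms also stands on both sides as drawn, and none of its bonds changes.

What is new in the product, `O=[C:6]1[O:7][C@H:3](CC2OCCO2)[C@@H:4]1Br`? You now have a four-membered lactone ring of C6, C4, C3 and O7, with the carbonyl group at C6. C4 now bears the bromine atom and a hydrogen, and C3 bears a hydrogen and the methylene group with its ring. Both C4 and C3 are drawn as stereocentres.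

Barriers from the separated molecules, in electronic energy, in the gas phase, on geometries optimised at B3LYP-D3(BJ)/def2-SVP. This step's barrier reads 20.8 kcal/mol at M06-2X/def2-TZVP and 19.9 kcal/mol at ωB97M-V/def2-TZVP, a move by -0.9 kcal/mol. For that change the class's median is -0.9 kcal/mol over 357 steps computed alike; eight of ten lie between -1.3 kcal/mol and 0.0 kcal/mol; this step lies inside that span. For a next step of this class computed alike: add the class's median to the barrier at M06-2X/def2-TZVP and allow for 0.9 kcal/mol: so near the sum came to the barrier at ωB97M-V/def2-TZVP in eight of ten or more of these steps. On this step itself 20.8 kcal/mol with the median added gives 19.9 kcal/mol, 0.0 kcal/mol from the 19.9 kcal/mol at ωB97M-V/def2-TZVP: within that allowance.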